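`Clc1ccc([N:4]=[N+:5]=[N-:1])cc1.CC(=O)[C:2](C)=[CH2:6]`

C2 of the alkene carries a methyl group and an acetyl group, and a double bond joins it to C6, a bare methylene end. N4 of the azide carries the chlorophenyl ring, N1 is the terminal nitrogen, and N5 stands between them. The whole step is `Clc1ccc([N:4]=[N+:5]=[N-:1])cc1.CC(=O)[C:2](C)=[CH2:6]>>CC(=O)[C@@:2]1(C)[N:1]=[N:5][N:4](c2ccc(Cl)cc2)[CH2:6]1`.

As drawn, from left to right, this step is a 1,3-dipolar cycloaddition of an azide to an alkene.

Two bonds form, N4-C6 and N1-C2. A five-membered ring closes, and C2 becomes a quaternary centre.

What barrier and what reaction energy should this pairing of ends have? The forecaster mistook N1 for the nucleophilic end and N4 for the electrophilic end, though in an azide the substituted nitrogen is the nucleophilic end and the terminal one the electrophilic end. The forecaster reasoned that the acetyl group should put the largest empty-orbital lobe of the alkene on C6. From its mistaken view of the azide's ends, it reasoned that joining N1 to C2 would miss the best orbital match. It expected an added cost from building a quaternary centre at C2. It thought that both costs would raise the barrier. The forecaster reasoned that trading two pi bonds for two new single bonds should release energy. It thought that the quaternary centre and the lost conjugation would trim that release.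

How high is the barrier? The level is ωB97M-V/def2-TZVP//B3LYP-D3(BJ)/def2-SVP in the gas phase, the energies are given in electronic energy and a barrier is counted from the separated molecules, unless something else is named. The calculation finds a barrier that comes to 18.0 kcal/mol in electronic energy above the separated molecules at ωB97M-V/def2-TZVP//B3LYP-D3(BJ)/def2-SVP in the gas phase. The blind forecast of 22.0 kcal/mol for the barrier in electronic energy above the separated molecules at ωB97M-V/def2-TZVP//B3LYP-D3(BJ)/def2-SVP in the gas phase was 4.0 kcal/mol too high.

What becomes of that number in other kinds of energy? The free energy of activation is the gap in free energy between the saddle point and the starting point of the count. Zero-point energy brings a barrier that comes to 18.9 kcal/mol in electronic energy with zero-point energy above the separated molecules at ωB97M-V/def2-TZVP//B3LYP-D3(BJ)/def2-SVP in the gas phase. Enthalpy brings a barrier that comes to 18.5 kcal/mol in enthalpy above the separated molecules at ωB97M-V/def2-TZVP//B3LYP-D3(BJ)/def2-SVP in the gas phase. The harmonic treatment of free energy yields a barrier that comes to 31.5 kcal/mol in free energy (harmonic, 1 atm) above the separated molecules at ωB97M-V/def2-TZVP//B3LYP-D3(BJ)/def2-SVP in the gas phase. Treating the low modes after Grimme yields a barrier that comes to 32.7 kcal/mol in free energy (low modes after Grimme, 1 atm) above the separated molecules at ωB97M-V/def2-TZVP//B3LYP-D3(BJ)/def2-SVP in the gas phase. A change of standard state leads to a barrier that comes to 29.6 kcal/mol in free energy (harmonic, 1 M) above the separated molecules at ωB97M-V/def2-TZVP//B3LYP-D3(BJ)/def2-SVP in the gas phase. With the low modes after Grimme, that change leads to a barrier that comes to 30.8 kcal/mol in free energy (low modes after Grimme, 1 M) above the separated molecules at ωB97M-V/def2-TZVP//B3LYP-D3(BJ)/def2-SVP in the gas phase.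

From where else can the climb be counted? The two partners also form a complex at the reactant end of the path, and this gives a second starting point. Electronic energy then shows a barrier that comes to 22.4 kcal/mol in electronic energy above the complex of the two partners at ωB97M-V/def2-TZVP//B3LYP-D3(BJ)/def2-SVP in the gas phase. Enthalpy shows a barrier that comes to 21.6 kcal/mol in enthalpy above the complex of the two partners at ωB97M-V/def2-TZVP//B3LYP-D3(BJ)/def2-SVP in the gas phase. The harmonic free energy shows a barrier that comes to 24.8 kcal/mol in free energy (harmonic, 1 atm) above the complex of the two partners at ωB97M-V/def2-TZVP//B3LYP-D3(BJ)/def2-SVP in the gas phase. Low modes after Grimme show a barrier that comes to 23.9 kcal/mol in free energy (low modes after Grimme, 1 atm) above the complex of the two partners at ωB97M-V/def2-TZVP//B3LYP-D3(BJ)/def2-SVP in the gas phase.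

Where does the step lead? The step has a reaction energy that comes to -30.1 kcal/mol in electronic energy between the separate, relaxed molecules of the two sides at ωB97M-V/def2-TZVP//B3LYP-D3(BJ)/def2-SVP in the gas phase. The blind forecast of -28.0 kcal/mol for the reaction energy in electronic energy between the separate, relaxed molecules of the two sides at ωB97M-V/def2-TZVP//B3LYP-D3(BJ)/def2-SVP in the gas phase was 2.1 kcal/mol too high. The path has a reaction energy that comes to -25.7 kcal/mol in electronic energy between the minima at the two ends of the path at ωB97M-V/def2-TZVP//B3LYP-D3(BJ)/def2-SVP in the gas phase. The path also shows a reaction energy that comes to -20.7 kcal/mol in electronic energy between the minima at the two ends of the path at B3LYP-D3(BJ)/def2-SVP in the gas phase.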